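How high is the barrier of this step? Hold that question and look at the drawing first: `[CoH:3]<-1(<-[C-:2]#[O+])(<-[CH:6](=[CH2:5]1)CC1C(=O)C[C@H](OC([C@@H]2C([C@@H]2C=C(C)C)(C)C)=O)C=1C)(<-[P:1](C)(c1ccccc1)C)<-[C-]#[O+]>>[Co:3]([C@@H:6](CC1C(C[C@@H](C=1C)OC([C@H]1[C@@H](C=C(C)C)C1(C)C)=O)=O)[CH3:5])(<-[P:1](c1ccccc1)(C)C)(<-[C-]#[O+])<-[C-:2]#[O+]`. The change drawn is an insertion of an alkene into a cobalt-hydrogen bond that gives the branched alkyl. What sits on the metal? In the starting complex Co3 holds dimethylphenylphosphine and two carbon monoxide ligands. Beside them you find H3, bonded to Co3, and the alkene C6-C5, held side-on. That alkene belongs to an allyl group on a cyclopentenone ring, and the ring also carries a cyclopropane ester. C5 is the terminal carbon of the alkene, and C6 is the carbon that bears the rest of the molecule. Which atoms move? C5-H3 forms, and Co3-H3 and Co3-C5 pass into an agostic contact. In the end structure C5 is a methyl group on C6, and C6 is bonded to Co3. The ketone, the ring alkene and the ester appear unchanged on both sides of the drawing. No other reactive group of the molecule was examined. The origin of both energies and geometries is a neural network potential, OrbMol v2; OrbMol v2 approximates ωB97M-V/def2-TZVPD, and a small network trained at that level on similar steps corrected energies and geometries alike.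

Now for what the drawing leaves open. Where do the ligands stand? At the start P1 stands beside H3 on Co3, and at the end it still stands beside H3. One arrangement of the ligands was computed. Which spin state applies? All three points were calculated with paired spins, as a singlet. Where does H3 finish? The drawing leaves it out, but at the end H3 and C5 are still held by Co3, an agostic contact.

Next, walk through the shape, point by point. How does the alkene lie? At the start the alkene lies across the line from Co3 to H3, and at the transition state it is still partly turned. How far has H3 come towards C5? At the transition state C5-H3 is 1.64 Å, in the second minimum 1.16 Å. What happens to the bonds on the metal? Co3-H3 reads 1.49 Å at the saddle point, against 1.47 Å in the first minimum and 1.75 Å in the second minimum. Co3-C5 measures 2.07 Å at the saddle point, against 2.05 Å in the first minimum and 2.21 Å in the second minimum. Co3-C6 moves from 2.04 Å at the saddle point to 1.96 Å in the second minimum. Now watch the alkene itself: in the first minimum C6-C5 is 1.40 Å, at the transition state 1.42 Å, in the second minimum 1.50 Å. The small ring of Co3, H3, C5 and C6 has these corners: at the transition state the angle C6-Co3-H3 comes to 82°, and at the transition state the angle Co3-H3-C5 comes to 83°. What about C2, the carbon of a carbonyl ligand? At the saddle point Co3-C2 comes to 1.78 Å; it is 1.79 Å in the first minimum and 1.77 Å in the second minimum.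

Now return to the opening question. The measure is gas-phase electronic energy, from the first minimum. The climb ends at a saddle point 11.2 kcal/mol above the start. A single initial conformer stands behind the barrier. And the balance of the step? The end minus the start is 0.2 kcal/mol, too little to call one the lower. Zero-point energy is left out of the electronic energies, and a hydrogen moves in this step. The remaining steps of the cycle were not computed. The calculation did not choose which carbon ends on cobalt; the drawing set it.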